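I start with what is drawn. The diene is `Cl/[CH:1]=[CH:4]\[CH:7]=[CH2:3]`. Its four carbons run C1, C4, C7, C3, and C1 bears the chlorine. The other partner is `CN(C)C(=O)[CH:2]=[CH2:9]`. Its alkene is C2 and C9, and the dimethylamide group sits on C2. C9 is a plain methylene end, and so is C3.

Now the bonds. C3-C9 forms. C1-C2 forms. C7-C4 rises to a double bond. C3-C7 drops to a single bond, C4-C1 drops to a single bond, and C9-C2 drops to a single bond. The product is `CN(C)C(=O)[C@@H]1CCC=C[C@H]1Cl`, a ring with chlorine and amide on neighbouring carbons. The reacting atoms form a ring of six at the saddle point, and its shape is endo.

How high should the climb be? The forecaster reasoned that the amide group would pull electron density from the alkene and so ease the addition. It thought the help would be weaker than from an ester or a nitrile, since the nitrogen lone pair should feed density back into the carbonyl. The forecaster argued that the chlorine would end up on the inner side of the reactive diene shape, that reaching this shape should cost energy, and that the endo approach would add to the cost. For the reaction energy, the forecaster reasoned that trading two pi bonds for two sigma bonds should release a good deal of energy.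

I need a convention before any number: energies are given in electronic energy at ωB97M-V/def2-TZVP//B3LYP-D3(BJ)/def2-SVP in the gas phase, unless something else is named, and a barrier is counted from the separated molecules. With that fixed, the saddle point stands at a barrier of 21.3 kcal/mol in electronic energy above the separated molecules at ωB97M-V/def2-TZVP//B3LYP-D3(BJ)/def2-SVP in the gas phase. On the height: the blind forecast of 22.0 kcal/mol for the barrier in electronic energy above the separated molecules at ωB97M-V/def2-TZVP//B3LYP-D3(BJ)/def2-SVP in the gas phase lies 0.7 kcal/mol over the calculated value and counts as a hit. The blind forecast of -40.0 kcal/mol for the reaction energy in electronic energy between the separate, relaxed molecules of the two sides at ωB97M-V/def2-TZVP//B3LYP-D3(BJ)/def2-SVP in the gas phase lies 9.1 kcal/mol over the calculated value.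

Next question: from where do I count? The two partners can form a complex, and from that zero I get a barrier of 23.5 kcal/mol in electronic energy above the complex of the two partners at ωB97M-V/def2-TZVP//B3LYP-D3(BJ)/def2-SVP in the gas phase. At the level of the geometry itself, counted from the complex of the two partners the barrier in electronic energy at B3LYP-D3(BJ)/def2-SVP in the gas phase is 5.0 kcal/mol higher than counted from the separated molecules. Keep basis-set superposition in mind: with a double-zeta basis, partners that sit close use each other's basis functions, so the complex and the saddle point both come out a few kcal/mol too low relative to the separated molecules.

Then the level of theory, same geometries throughout. Keeping the structures of the saddle point and of the minima on both sides as B3LYP-D3(BJ)/def2-SVP gave them, the barrier in electronic energy above the separated molecules in the gas phase is 14.1 kcal/mol at B3LYP-D3(BJ)/def2-SVP, 14.6 kcal/mol at B3LYP-D3(BJ)/6-31G(d), 18.2 kcal/mol at M06-2X/6-311+G(d,p) and 21.3 kcal/mol at ωB97M-V/def2-TZVP. Against the geometry's own level, going from B3LYP-D3(BJ)/def2-SVP to B3LYP-D3(BJ)/6-31G(d)//B3LYP-D3(BJ)/def2-SVP, in electronic energy in the gas phase, moves the barrier, counted from the separated molecules, by 0.5 kcal/mol, which counts as about the same. One step on, going from B3LYP-D3(BJ)/def2-SVP to M06-2X/6-311+G(d,p)//B3LYP-D3(BJ)/def2-SVP, in electronic energy in the gas phase, raises the barrier, counted from the separated molecules, by 4.2 kcal/mol.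

The medium comes at the end. Going from the gas phase to a conductor-like polarizable continuum model of toluene at B3LYP-D3(BJ)/def2-SVP, in electronic energy, moves the barrier, counted from the separated molecules, by 0.9 kcal/mol, which counts as about the same. With the other toluene model, going from the gas phase to the SMD (solvation model based on density) continuum model of toluene at B3LYP-D3(BJ)/def2-SVP, in electronic energy, moves the barrier, counted from the separated molecules, by 0.7 kcal/mol, which counts as about the same. For acetonitrile, going from the gas phase to a conductor-like polarizable continuum model of acetonitrile at B3LYP-D3(BJ)/def2-SVP, in electronic energy, raises the barrier, counted from the separated molecules, by 1.6 kcal/mol.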